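Student: What does swapping the side chain on the alkyne do to the barrier of this azide addition?

Tutor: Begin with the drawings. The benzyl member is `N#CC[N:9]=[N+:3]=[N-:7].c1ccc(CC[C:6]#[CH:5])cc1>>N#CC[n:9]1[n:3][n:7][cH:5][c:6]1CCc1ccccc1`, and the 3-fluorophenyl member is `N#CC[N:9]=[N+:3]=[N-:7].Fc1cccc(C[C:6]#[CH:5])c1>>N#CC[n:9]1[n:3][n:7][cH:5][c:6]1Cc1cccc(F)c1`. Both use the azide `N#CC[N:9]=[N+:3]=[N-:7]`. Its N9 carries a methylene with a cyano group, and N3 stands between N9 and the terminal N7. The alkyne has a terminal C5 with its hydrogen and an internal C6, and C6 bears a methylene in both members. N9-C6 and N7-C5 are the two bonds that form. In the product `N#CC[n:9]1[n:3][n:7][cH:5][c:6]1CCc1ccccc1` the ring holds N9, N3, N7, C5 and C6, with the cyanomethyl group on N9 and the side chain on C6.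

Beyond the methylene on C6 the two members part. The benzyl member has a second methylene there and then an unsubstituted phenyl ring. The 3-fluorophenyl member goes directly to the ring, which carries fluorine meta to that methylene.

The forecaster reasoned that both chains reach C6 through a saturated methylene and that the forming bonds would meet the same surroundings. The forecaster thought that the fluorinated ring would pull on the alkyne electrons a little harder than a plain chain. The forecaster argued that the effects on the two frontier orbital interactions would roughly cancel. The forecaster concluded that the two barriers would be about the same and that the 3-fluorophenyl member would sit slightly below the benzyl member.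

The setting, unless another is named: electronic energy, ωB97M-V/def2-TZVP//B3LYP-D3(BJ)/def2-SVP, the gas phase, with a barrier measured from the complex of the two partners. The blind forecast that the two barriers would come out about the same does not hold: the barrier in electronic energy above the complex of the two partners at ωB97M-V/def2-TZVP//B3LYP-D3(BJ)/def2-SVP in the gas phase for the 3-fluorophenyl member, 23.9 kcal/mol, is lower than that for the benzyl member, 25.2 kcal/mol. As for the size of the gap, the blind forecast of 0.4 kcal/mol for the gap between the two barriers in electronic energy above the complex of the two partners at ωB97M-V/def2-TZVP//B3LYP-D3(BJ)/def2-SVP in the gas phase came out 0.9 kcal/mol too small. In the calculation, written as one gap between the members, the barrier in electronic energy above the complex of the two partners at ωB97M-V/def2-TZVP//B3LYP-D3(BJ)/def2-SVP in the gas phase of the 3-fluorophenyl member lies 1.3 kcal/mol below that of the benzyl member.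

Now look at each saddle point. Two bonds are in question there, N9-C6 at the atom that carries the side chain and N7-C5 at the terminal carbon. By bond order is meant the Wiberg bond order in the IAO basis, by charge the IAO charge, at B3LYP-D3(BJ)/def2-SVP. The transition state is early in both members. The two members are about the same in the mean share of their change in bond order that the two forming bonds have made, the charge on N9, the charge on N7, the charge on C6, the charge on C5 and the synchronicity, all at the transition state.

Where does the step end? The reaction energy in electronic energy between the minima at the two ends of the path at ωB97M-V/def2-TZVP//B3LYP-D3(BJ)/def2-SVP in the gas phase for the benzyl member, -66.7 kcal/mol, is higher than that for the 3-fluorophenyl member, -69.4 kcal/mol.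

Two further barriers belong here, taken on the same geometries. The benzyl member has a barrier for the benzyl member of 19.8 kcal/mol in electronic energy above the complex of the two partners at B3LYP-D3(BJ)/def2-SVP in the gas phase. The 3-fluorophenyl member has a barrier for the 3-fluorophenyl member of 18.9 kcal/mol in electronic energy above the complex of the two partners at B3LYP-D3(BJ)/def2-SVP in the gas phase.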